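Groups on the reacting atoms, read off the drawing: `N#Cc1cccc([C:5]#[N+:3][N-:6][C:2](c2ccccc2)=[O:8])c1>>N#Cc1cccc(-[c:5]2[n:3][n:6][c:2](-c3ccccc3)[o:8]2)c1`. The step drawn here, read from left to right, is a ring closure of an N-acyl nitrile imine to a 1,3,4-oxadiazole.

C5 is the carbon at one end of the reacting chain. It carries a phenyl ring, and that ring has a cyano group meta to the point where C5 is attached. The carbon and nitrogen of that cyano group bear no labels, and they stay as drawn on both sides of the arrow. C5 has a triple bond to N3, which carries the formal plus charge. N3 is bonded to N6, which carries the formal minus charge. N6 is bonded to C2, the carbonyl carbon, and C2 has a double bond to O8 and an unsubstituted phenyl ring, so the group on N6 is a benzoyl group. No hydrogen sits on any of the five labelled atoms.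

Now the change. The reactant is one open chain, running C5, N3, N6, C2, O8. The one new bond is C5-O8: the carbonyl oxygen closes on to the carbon at the other end of the chain. Nothing leaves and nothing is added, so the product is an isomer of the reactant.

The product holds a five-membered ring of one oxygen, two nitrogens and two carbons. Going round it, the atoms are C5, N3, N6, C2, O8, and back to C5. Written with alternating bonds, the ring settles the rest. C5-N3 drops to a double bond. N6-C2 rises to a double bond. C2-O8 drops to a single bond. No bond breaks outright: these three change order and the atoms stay joined. The two nitrogens also stay bonded to each other and end up side by side in the ring. The formal charges on N3 and N6 are gone in the product. The two aryl groups stay where they were, on C5 and C2, and these two carbons now flank O8.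

Counted from the minimum at the reactant end of the path, the energies are electronic, at B3LYP-D3(BJ)/def2-SVP in the gas phase; how far a bond has come is measured by the share made of its change in Wiberg bond order from end to end of the path. This step's barrier is 6.0 kcal/mol and its reaction energy -33.8 kcal/mol. The saddle point in numbers: C5-O8 2.31 Å (bond order 0.21). 16%: so far the forming bond has come at the saddle point; over 44 steps of the class, computed alike, the median is 16%, and the middle eight tenths run from 16% to 17%: this step lies at the lower edge of that span, within a point of its end. Halved at the median of their reaction energies, -31.9 kcal/mol, these steps show a median of 16% at the saddle points of the more downhill half and of 17% in the other half: within a point of each other: in this class the two halves do not part; this step is of the more downhill half. Beside two other classes computed alike, from the most downhill on, each with its median reaction energy and the median of how far the bonds have come at its saddle points: this step's own class, 44 steps: -31.9 kcal/mol, 16%; 195 steps of the kind a rearrangement of an isocyanide to a nitrile: -19.3 kcal/mol, 61%; 70 steps of the kind a 1,5-electrocyclisation of a vinyldiazo compound to a 3H-pyrazole: -2.4 kcal/mol, 41%. Eight of ten or more of the steps of this step's class keep within one point of its median; allow for as much on a next step of the class. B3LYP-D3(BJ)/def2-SVP puts this step's reaction energy too high: on the same geometries ωB97M-V/def2-TZVP gives -43.0 kcal/mol. At ωB97M-V/def2-TZVP the median reaction energy for this step's class would be about -41 kcal/mol in place of -31.9 kcal/mol. At ωB97M-V/def2-TZVP the median reaction energy for the 1,5-electrocyclisation of a vinyldiazo compound to a 3H-pyrazole would be about -9 kcal/mol in place of -2.4 kcal/mol.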